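Read from the drawing, each partner in this case brings one carbon substituent and one hydrogen to its reacting atoms. In the six-membered ring of `CCC[c:1]1[n:9][n:10][cH:4][n:6][n:8]1`, the two carbon atoms stand opposite each other, separated on each side by a pair of nitrogen atoms. C1 carries the propyl group and C4 a hydrogen. The ring neighbours are N9 and N8 at C1 and N10 and N6 at C4, with N9 bonded to N10 and N8 bonded to N6. In `[CH:2]#[C:3]C`, C3 carries the methyl group and C2 a hydrogen. The step as drawn is `CCC[c:1]1[n:9][n:10][cH:4][n:6][n:8]1.C[C:3]#[CH:2]>>CCC[C@:1]12[N:9]=[N:10][C@H:4]([N:6]=[N:8]1)[CH:2]=[C:3]2C`. As drawn, from left to right, this step is a Diels-Alder reaction of an azine with an alkyne.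

Two bonds form, C1-C3 and C4-C2, which joins the propyl-bearing carbon to the methyl-bearing carbon and the two hydrogen-bearing carbons to each other. The drawing shows other changes as well: in the product, C3-C2 is a double bond, N9-N10 and N8-N6 are double bonds, and C1-N9, C1-N8, N10-C4 and N6-C4 are single bonds. As drawn, C1 and C4 each hold four single bonds in the product. What the drawing leaves open is how the energy and the bonds run between these two structures, and this discussion follows the path from the reactant end to the product end.

The setting, unless another is named: electronic energy, B3LYP-D3(BJ)/def2-SVP, the gas phase, with a barrier measured from the complex of the two partners. Bond orders are Wiberg bond orders in the IAO basis and charges are IAO charges. Along the path, the atoms to look at are C1 with C3, and C4 with C2. The point at 26% of the stretch of the path in which the bonds change has an electronic energy at B3LYP-D3(BJ)/def2-SVP in the gas phase of 18.8 kcal/mol above the complex of the two partners, with 2.49 Å for C1-C3 (bond order 0.14), 2.24 Å for C4-C2 (0.20).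

Where on this stretch does the transition state lie? The transition state is reached at 40% of the stretch of the path in which the bonds change. How high does the barrier stand? The calculation gives a barrier that comes to 21.2 kcal/mol in electronic energy above the complex of the two partners at B3LYP-D3(BJ)/def2-SVP in the gas phase. Beside it stands a barrier that comes to 24.0 kcal/mol in electronic energy above the complex of the two partners at ωB97M-V/def2-TZVP//B3LYP-D3(BJ)/def2-SVP in the gas phase. What is the position of the transition state in terms of the change in bond order of the two forming bonds? At the transition state the two forming bonds stand, on average, at 31% of their change in bond order; under 40% counts as early and over 60% as late, so it is early; the per cent of the stretch measures something else, the place on the way. Along the path the bonds change in one stage.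

How do C1-C3 and C4-C2 stand past the transition state? The point at 73% of the stretch of the path in which the bonds change has an electronic energy at B3LYP-D3(BJ)/def2-SVP in the gas phase of 0.3 kcal/mol below the complex of the two partners, with 2.00 Å for C1-C3 (bond order 0.67), 1.65 Å for C4-C2 (0.87). The path goes on beyond the point at 73% of that stretch: the energy there is still 32.3 kcal/mol above the minimum at the product end of the path. For the step the calculation finds a -32.6 kcal/mol reaction energy in electronic energy between the minima at the two ends of the path at B3LYP-D3(BJ)/def2-SVP in the gas phase.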